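`N#CC[N:6]=[N+:7]=[N-:9].C[C:8](C)=[CH2:3]`

What happens to the barrier of this azide cycloaddition when one methyl group on C8 of the alkene is swapped for an ethoxy group?

Let us start with what the drawings show. Both reactions use the same azide, `N#CC[N:6]=[N+:7]=[N-:9]`, in which a cyano group sits on the carbon attached to N6. The alkene has a bare methylene end, C3, and a substituted end, C8. In `[CH2:3]=[C:8](C)C`, C8 carries two methyl groups. In `[CH2:3]=[C:8](C)OCC`, it carries one methyl group and one ethoxy group, attached through oxygen. The change therefore sits directly on a reacting atom. N6-C3 forms at one end and N9-C8 forms at the other, and the reacting atoms make a ring of five atoms at the transition state.

Now take the view from the structures alone. The forecaster reasoned that the cyano group would leave the azide short of electrons and that the alkene would donate electrons to it. The forecaster expected C8 to become electron-deficient as the new bond at C3 developed. Two methyl groups should help C8 only modestly. The oxygen lone pair should help it strongly, and it should also bring the filled orbital of the alkene closer to the empty orbital of the azide. The forecaster concluded that the ethoxy member would have the lower barrier, and it guessed a figure for the gap.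

Barriers are counted from the separated molecules; unless something else is named they are given in electronic energy, in the gas phase, at ωB97M-V/def2-TZVP//B3LYP-D3(BJ)/def2-SVP. On the order of the two barriers, the blind forecast that the ethoxy member would have the lower barrier does not hold: the barrier in electronic energy above the separated molecules at ωB97M-V/def2-TZVP//B3LYP-D3(BJ)/def2-SVP in the gas phase for the ethoxy member, 23.3 kcal/mol, is higher than that for the methyl member, 19.4 kcal/mol. The blind forecast of 3.0 kcal/mol for the gap by which the ethoxy member would lie below the other, both barriers taken in electronic energy above the separated molecules at ωB97M-V/def2-TZVP//B3LYP-D3(BJ)/def2-SVP in the gas phase, came out 6.9 kcal/mol too large. Put as one plain difference, the barrier in electronic energy above the separated molecules at ωB97M-V/def2-TZVP//B3LYP-D3(BJ)/def2-SVP in the gas phase of the ethoxy member lies 3.9 kcal/mol above that of the methyl member.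

Next, look at each transition state, beginning with the two new bonds, N6-C3 and N9-C8. By bond order is meant the Wiberg bond order in the IAO basis, at B3LYP-D3(BJ)/def2-SVP. For these bonds, the two members are about the same in the mean share of their change in bond order that the two forming bonds have made, the share of its change in bond order that N6-C3 has made, the share of its change in bond order that N9-C8 has made and the synchronicity, all at the transition state. As for the place on the path, the transition state is early in both members.

The step ends in the ring products `CCO[C@]1(C)CN(CC#N)N=N1` and `CC1(C)CN(CC#N)N=N1`, and here the reaction energy in electronic energy between the separate, relaxed molecules of the two sides at ωB97M-V/def2-TZVP//B3LYP-D3(BJ)/def2-SVP in the gas phase for the methyl member, -35.1 kcal/mol, is lower than that for the ethoxy member, -31.5 kcal/mol. A second comparison of the two barriers comes from the method behind the geometries: the barrier in electronic energy above the separated molecules at B3LYP-D3(BJ)/def2-SVP in the gas phase for the ethoxy member, 16.2 kcal/mol, is higher than that for the methyl member, 13.2 kcal/mol.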